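`C[Si](C)(C)[C:5]1=[CH:9][N:1](C)[C:6](=[O:7])[C:3]1=O`

The bonds that have to break are N1-C6 and C6-C3, and the drawing shows the whole change: `C[Si](C)(C)[C:5]1=[CH:9][N:1](C)[C:6](=[O:7])[C:3]1=O>>C[Si](C)(C)[C:5](/[CH:9]=[N:1]/C)=[C:3]=O.[C-:6]#[O+:7]`. As drawn, from left to right, this step is a loss of carbon monoxide from a pyrrole-2,3-dione to an imidoylketene.

The ring as drawn has five atoms: N1, C9, C5, C3 and C6. N1 carries a methyl group, C5 carries the trimethylsilyl group, and C3 and C6 each carry an oxygen. On the right of the drawing, C6 and O7 stand alone as carbon monoxide, and what remains is an open chain. N1-C9 rises to a double bond, C5-C9 drops to a single bond, C6-O7 rises to a triple bond, and C3-C5 rises to a double bond, which makes the ketene end.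

Two questions are open. How high is the saddle point of this step? How far does that number differ from one level of theory to another?

The saddle point and the minima on both sides were optimised at B3LYP-D3(BJ)/def2-SVP in the gas phase, and each of the other levels is a single point on those structures. What follows is electronic energy at B3LYP-D3(BJ)/def2-SVP in the gas phase, with each barrier counted from the reactant at its lowest located minimum, wherever nothing else is named. For this step, the calculation finds a 42.6 kcal/mol barrier in electronic energy above the reactant at its lowest located minimum at B3LYP-D3(BJ)/def2-SVP in the gas phase.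

The first single point keeps the functional and changes the basis set, and it gives a 40.1 kcal/mol barrier in electronic energy above the reactant at its lowest located minimum at B3LYP-D3(BJ)/6-31G(d)//B3LYP-D3(BJ)/def2-SVP in the gas phase. With that basis set and a second functional, the step has a 42.6 kcal/mol barrier in electronic energy above the reactant at its lowest located minimum at M06-2X/6-31G(d)//B3LYP-D3(BJ)/def2-SVP in the gas phase. That second functional with another basis set gives a 40.8 kcal/mol barrier in electronic energy above the reactant at its lowest located minimum at M06-2X/def2-TZVP//B3LYP-D3(BJ)/def2-SVP in the gas phase. The last single point, with a third functional, comes to a 49.8 kcal/mol barrier in electronic energy above the reactant at its lowest located minimum at PBE0-D3(BJ)/def2-SVP//B3LYP-D3(BJ)/def2-SVP in the gas phase.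

And what separates the ring from the two products at each level? The level of the geometries gives a reaction energy of 32.0 kcal/mol in electronic energy between the separate, relaxed molecules of the two sides at B3LYP-D3(BJ)/def2-SVP in the gas phase. The first single point has a reaction energy of 30.1 kcal/mol in electronic energy between the separate, relaxed molecules of the two sides at B3LYP-D3(BJ)/6-31G(d)//B3LYP-D3(BJ)/def2-SVP in the gas phase. The second has a reaction energy of 27.4 kcal/mol in electronic energy between the separate, relaxed molecules of the two sides at M06-2X/6-31G(d)//B3LYP-D3(BJ)/def2-SVP in the gas phase. The third has a reaction energy of 21.5 kcal/mol in electronic energy between the separate, relaxed molecules of the two sides at M06-2X/def2-TZVP//B3LYP-D3(BJ)/def2-SVP in the gas phase, and the fourth has a reaction energy of 40.9 kcal/mol in electronic energy between the separate, relaxed molecules of the two sides at PBE0-D3(BJ)/def2-SVP//B3LYP-D3(BJ)/def2-SVP in the gas phase.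

Now each single point goes beside the level of the geometries, in the same sequence. For the first, in electronic energy in the gas phase, the change from B3LYP-D3(BJ)/def2-SVP to B3LYP-D3(BJ)/6-31G(d)//B3LYP-D3(BJ)/def2-SVP lowers the barrier, counted from the reactant at its lowest located minimum, by 2.5 kcal/mol. For the second, in electronic energy in the gas phase, the change from B3LYP-D3(BJ)/def2-SVP to M06-2X/6-31G(d)//B3LYP-D3(BJ)/def2-SVP moves the barrier, counted from the reactant at its lowest located minimum, by 0.0 kcal/mol: the two values count as about the same. For the third, in electronic energy in the gas phase, the change from B3LYP-D3(BJ)/def2-SVP to M06-2X/def2-TZVP//B3LYP-D3(BJ)/def2-SVP lowers the barrier, counted from the reactant at its lowest located minimum, by 1.8 kcal/mol. For the fourth, in electronic energy in the gas phase, the change from B3LYP-D3(BJ)/def2-SVP to PBE0-D3(BJ)/def2-SVP//B3LYP-D3(BJ)/def2-SVP raises the barrier, counted from the reactant at its lowest located minimum, by 7.2 kcal/mol.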